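I start with what is drawn. `C[C:7]1=[N+:6]([O-:8])CCC1` is a nitrone in a five-membered ring. C7 carries a methyl group and is double-bonded to N6. N6 holds the positive formal charge. O8 sits on N6, holds the negative formal charge and carries nothing else. Three methylene groups close the ring from N6 back to C7. The partner is `COC[C:3]#[C:5]C`, an internal alkyne. C5 bears a methyl group. C3 bears a methoxymethyl group. The nitrone offers two ends and the alkyne offers two ends, so there are two ways to pair them.

I write out one pairing. `C[C:7]1=[N+:6]([O-:8])CCC1.COC[C:3]#[C:5]C>>COC[C:3]1=[C:5](C)[O:8][N:6]2CCC[C@@:7]21C` is path 2: C7-C3 forms and O8-C5 forms. Path 1 pairs them the other way and gives `COC[C:3]1=[C:5](C)[C@:7]2(C)CCC[N:6]2[O:8]1`: C7-C5 forms and O8-C3 forms. Either way two bonds form. C7-N6 drops to a single bond. C3-C5 is a triple bond in the alkyne and a double bond in the product. In each product the new ring holds five atoms: C7, N6, O8, C3 and C5. C7 ends up bonded to its methyl group, a ring methylene, N6 and one alkyne carbon. At the transition state of either path the reacting atoms form a ring of five atoms. The paths differ in one thing: which alkyne carbon meets C7.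

The forecaster reasoned that the methyl group and ring methylene on C7 would press on whatever group the incoming alkyne carbon brought. It reasoned that the small methyl group should go next to C7 and the methoxymethyl arm next to the bare oxygen. The forecaster thought that the methoxymethyl group would be mildly withdrawing and would leave C5 slightly the more electrophilic site. It mistook C7 for the nucleophilic end of the dipole, which in a nitrone is the oxygen, and so reasoned that pairing C7 with C5 should match better. The forecaster expected that path 1 would have the lower barrier.

Unless something else is named, barriers are counted from the separated molecules and given in electronic energy, in the gas phase, at ωB97M-V/def2-TZVP//B3LYP-D3(BJ)/def2-SVP. The blind forecast that path 1 would have the lower barrier does not hold: the barrier in electronic energy above the separated molecules at ωB97M-V/def2-TZVP//B3LYP-D3(BJ)/def2-SVP in the gas phase on path 2, 13.7 kcal/mol, and that on path 1, 14.4 kcal/mol, are about the same.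

How far apart are the two? The barrier in electronic energy above the separated molecules at ωB97M-V/def2-TZVP//B3LYP-D3(BJ)/def2-SVP in the gas phase of path 1 and that of path 2 lie 0.7 kcal/mol apart, which counts as about the same. Path 2 and path 1 lie too close to name a winner.

Now I go to the saddle points and look at the new bonds. The optimised structure has lengths of 2.22 Å for C7-C3 and 2.07 Å for O8-C5 at the transition state of path 2. Across the fork I find lengths of 2.19 Å for C7-C5 and 2.08 Å for O8-C3 at the transition state of path 1.

How far along are these structures? Charges are IAO charges and bond orders are Wiberg bond orders in the IAO basis, at B3LYP-D3(BJ)/def2-SVP. The transition state is early in both paths.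

Next, the nitrone atoms. The two paths are about the same in the charge on C7 and the charge on O8, all at the transition state. That leaves the alkyne carbons. Here I read a charge of -0.17 e on C3 at the transition state of path 2 and a charge of 0.02 e on C5. On the other branch I read a charge of -0.12 e on C5 at the transition state of path 1 and a charge of -0.02 e on C3.

Then the products. The reaction energy in electronic energy between the separate, relaxed molecules of the two sides at ωB97M-V/def2-TZVP//B3LYP-D3(BJ)/def2-SVP in the gas phase on path 2, -49.8 kcal/mol, is lower than that on path 1, -46.4 kcal/mol.

I go back to the barriers once more. The barrier in electronic energy above the separated molecules at B3LYP-D3(BJ)/def2-SVP in the gas phase on path 2, 9.4 kcal/mol, and that on path 1, 9.8 kcal/mol, are about the same.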